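`N#C[C:1]1=[C:6](c2ccc(Cl)cc2)[C@H:9]2O[C@@H:3]1[CH:2]=[CH:5]2>>N#C[c:1]1[c:6](-c2ccc(Cl)cc2)[cH:9]o[cH:3]1.[CH:5]#[CH:2]`

`N#C[C:1]1=[C:6](c2c(F)c(F)c(F)c(F)c2F)[C@H:9]2O[C@@H:3]1[CH:2]=[CH:5]2>>N#C[c:1]1[c:6](-c2c(F)c(F)c(F)c(F)c2F)[cH:9]o[cH:3]1.[CH:5]#[CH:2]`

The pair shown is made of two reactions of a single class: each time, from left to right as drawn, a retro-Diels-Alder loss of an alkyne from a 7-oxanorbornadiene to a furan.

Same in the 4-chlorophenyl member and the pentafluorophenyl member: the left-hand side is one bicyclic molecule, with a ring oxygen bridging C3 and C9 and a cyano group on C1, and the right-hand side is two molecules, a furan carrying that cyano group and the alkyne. The alkyne is made of C2 and C5, with one hydrogen on each. Two bonds are gone on the right-hand side: C9-C5 and C3-C2. On the left those two tie the C2-C5 unit to the rest; on the right it is a molecule of its own. No bond joins two atoms that were unbonded on the left. Reading the furan with double bonds at C9-C6 and C1-C3, those two rise to double bonds, C6-C1 drops to a single bond, and C2-C5 rises to a triple bond.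

The one changed group is the aryl ring on C6: 4-chlorophenyl in the 4-chlorophenyl member, pentafluorophenyl in the pentafluorophenyl member. On the left C6 is an alkene carbon, double-bonded to C1 and singly bonded to C9, so the group sits on an atom whose bonds change, next to C9, which carries C9-C5. On the right the group is on C6 as a furan ring carbon between C1 and C9. C3, which carries C3-C2 on the left, is two bonds from C6 by way of C1.

Neither the kind of energy nor the medium changes: each number is an electronic reaction energy in the gas phase; lower means further towards the negative; at 1.0 kcal/mol or less apart, two reaction energies are too close to call; at neither level is a structure relaxed again: reactants and products stand as optimised at B3LYP-D3(BJ)/def2-SVP; both reaction energies are defined alike: the difference between the separate, relaxed molecules of the two sides, with the left-hand side subtracted.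

Taken at B3LYP-D3(BJ)/def2-SVP, the reaction energy is 19.8 kcal/mol in the 4-chlorophenyl member's case and 19.0 kcal/mol in the pentafluorophenyl member's; the two differ by 0.8 kcal/mol: too close to call.

For the reaction energy at B3LYP-D3(BJ)/def2-TZVP the calculation returns 15.4 kcal/mol for the 4-chlorophenyl member and 14.2 kcal/mol for the pentafluorophenyl member: a difference of 1.2 kcal/mol, and the pentafluorophenyl member lies lower.

The pentafluorophenyl member's reaction energy less the 4-chlorophenyl member's equals the energy of an exchange on paper, in which the pentafluorophenyl member's reaction runs forwards and the 4-chlorophenyl member's backwards.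

As the level changes, the 4-chlorophenyl member's reaction energy shifts by -4.4 kcal/mol, the pentafluorophenyl member's by -4.8 kcal/mol: the difference goes from -0.8 kcal/mol to -1.2 kcal/mol, a change of 0.4 kcal/mol.

From 157 reactions of this class 202 pairs were formed and counted: a reaction energy shifts by 4.6 kcal/mol in the median, a difference by 0.3 kcal/mol (sizes only); eight in ten differences change by 0.9 kcal/mol at most; a lower member is named at B3LYP-D3(BJ)/def2-SVP in 108 pairs; at B3LYP-D3(BJ)/def2-TZVP that member stays lower in 97, gives way in none, and the call is too close in 11; the pairs counted for the class include this pair.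

For a pair of the class that was not counted, the difference at B3LYP-D3(BJ)/def2-SVP serves as the estimate at B3LYP-D3(BJ)/def2-TZVP, to within 0.9 kcal/mol eight times out of ten; of the 108 ranked pairs the ranking survives in 97; a difference changes by 0.3 kcal/mol in the median, a reaction energy on its own shifts by 4.6 kcal/mol: at least twice as much; agreement between the two settings is counted; the accuracy of either level is a separate matter.

For this pair the rule is off by 0.4 kcal/mol, a miss within the 0.9 kcal/mol that covers eight pairs in ten; at B3LYP-D3(BJ)/def2-SVP no lower member can be named, while at B3LYP-D3(BJ)/def2-TZVP the pentafluorophenyl member lies lower.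

How often such an estimate holds was counted on some computed cases of the class; for further cases it may hold less often.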